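`COC(OC)[C:1]1=[C:5](F)[C:9](=[O:4])[C:10](=[O:3])[O:2]1>>COC(OC)[C:1]([C:5](F)=[C:9]=[O:4])=[O:2].[C-:10]#[O+:3]`

`Fc1ccc([C:1]2=[C:5](F)[C:9](=[O:4])[C:10](=[O:3])[O:2]2)cc1>>[O+:3]#[C-:10].Fc1ccc([C:1](=[O:2])[C:5](F)=[C:9]=[O:4])cc1`

One class holds both reactions shown: taken from left to right as drawn, either one is a loss of carbon monoxide from a furan-2,3-dione to an alpha-oxoketene.

The two left-hand structures differ in a single group on C1: a dimethoxymethyl group in the dimethoxymethyl member, a 4-fluorophenyl group in the 4-fluorophenyl member. Each left-hand side is one molecule with a five-membered ring. That ring consists of O2, C1, C5, C9 and C10, with O4 as a carbonyl oxygen on C9 and O3 as a carbonyl oxygen on C10. Each right-hand side is two molecules: carbon monoxide, made up of C10 and O3, and an open-chain alpha-oxoketene, which holds all the other atoms. The changes between the two sides are the same for both members. O2-C10 and C10-C9 are gone on the right-hand side, and no new pair of atoms is joined. The other changes are changes of bond multiplicity. O2-C1 rises to a double bond, so C1 is a ketone carbon. C9-C5 rises to a double bond, so C9 is the ketene carbon bound to O4. C5-C1 drops to a single bond. C10-O3 rises to a triple bond. The varied group is bonded to C1 on both sides, so it sits on an atom whose bonds change: a ring carbon on the left-hand side, the ketone carbon on the right-hand side. In the dimethoxymethyl member, the carbon bearing the two methoxy groups is the atom attached to C1. In the 4-fluorophenyl member, a carbon of the benzene ring is.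

Two reaction energies within 1.0 kcal/mol of each other are too close to call; otherwise the more negative one is named as the lower; what is compared throughout is the electronic reaction energy at B3LYP-D3(BJ)/def2-SVP; either member's reaction energy is a difference between the separate, relaxed molecules of the two sides: right-hand side less left-hand side; structures are not part of the comparison: reactants and products are the gas-phase ones in both media.

The reaction energies in the gas phase are 23.2 kcal/mol (the dimethoxymethyl member) and 31.2 kcal/mol (the 4-fluorophenyl member): the dimethoxymethyl member is lower in reaction energy by 8.0 kcal/mol.

The dimethoxymethyl member has a reaction energy of 24.3 kcal/mol in a conductor-like polarizable continuum model of acetonitrile, the 4-fluorophenyl member one of 33.6 kcal/mol; the dimethoxymethyl member's reaction energy is the lower of the two, by 9.3 kcal/mol.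

Subtracting the dimethoxymethyl member's reaction energy from the 4-fluorophenyl member's gives the energy of a formal exchange: the 4-fluorophenyl member's reaction forwards, the dimethoxymethyl member's backwards.

The step from the gas phase to the conductor-like model of acetonitrile changes the reaction energy of the dimethoxymethyl member by +1.1 kcal/mol and that of the 4-fluorophenyl member by +2.4 kcal/mol; the difference was +8.0 kcal/mol and becomes +9.3 kcal/mol: a change of 1.3 kcal/mol.

In this class, where 387 pairs of 281 reactions are counted, by size, reaction energies shift by 1.8 kcal/mol in the median and differences change by 0.4 kcal/mol; eight in ten differences change by no more than 1.0 kcal/mol; a lower member can be named in the gas phase in 227 pairs: in the conductor-like model of acetonitrile the same member is lower in 215, the other in 1, and the call is too close in 11; this pair is one of the pairs counted for the class.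

In the case of one more pair from this class, take the difference in the conductor-like model of acetonitrile to be its value in the gas phase: within 1.0 kcal/mol of that value eight times out of ten; the ranking is kept in 215 of 227 ranked pairs; a difference changes by 0.4 kcal/mol in the median, a reaction energy on its own shifts by 1.8 kcal/mol: at least twice as much; agreement between the two settings is counted; the accuracy of the continuum model is a separate matter.

This pair's own difference changes by 1.3 kcal/mol between the two settings, outside the rule's 1.0 kcal/mol; in the gas phase as in the conductor-like model of acetonitrile, the lower reaction energy belongs to the dimethoxymethyl member.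

How often such an estimate holds was counted on some computed cases of the class; for further cases it may hold less often.

On the same geometries the more reliable ωB97M-V/def2-TZVP gives gas-phase reaction energies of +17.6 kcal/mol for the dimethoxymethyl member and +23.2 kcal/mol for the 4-fluorophenyl member.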